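`[CH3:1][C@@H:5]1[O:6][C@@H:7]([CH2:3][C@H:8]([CH2:4]1)[O:2]C(=O)Nc1c(C)ncc(-c2cc3c(cc2)nc(NC(C2CC2)=O)s3)c1)[CH3:9]`

The part that moves is the ring C4-C5-O6-C7-C3-C8 of this carbamate: `[CH3:1][C@@H:5]1[O:6][C@@H:7]([CH2:3][C@H:8]([CH2:4]1)[O:2]C(=O)Nc1c(C)ncc(-c2cc3c(cc2)nc(NC(C2CC2)=O)s3)c1)[CH3:9]`. What happens here is a tetrahydropyran ring leaving its chair. C5 and C7, the ring neighbours of O6, each carry a methyl group, and C8 carries the carbamate oxygen O2. The carbamate nitrogen leads to a methylpyridine joined to a benzothiazole with a cyclopropanecarboxamide, all of it outside the moving ring. A neural network potential named OrbMol v2 supplied coordinates and energies. A forecast was made beforehand from the drawing and the motion alone.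

The forecaster read the starting chair as a strained one, with the methyl groups C1 and C9 on the carbons flanking O6 both axial on the same face and pressing against each other across the oxygen. The short carbon-oxygen bonds, the forecaster reasoned, pulled C5 and C7 inward and made this contact worse than in a carbocycle, while the equatorial O2 on C8 added little. Reaching the saddle was taken to cost the parent ring a sizeable torsional price in eclipsed bonds, softened somewhat at the ether segments. The decisive thought was that flattening the ring around C5, O6 and C7 splayed the methyls apart, releasing part of their repulsion on the way up and offsetting that price. The barrier was therefore placed clearly below that of the parent ring, though not tiny, as only part of the clash was gone at the saddle. The twist-boat was placed only a little above the start or near it, with the carbamate and the distant aromatic system riding along as passengers.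

In the chair, C1 on C5 is axial, C9 on C7 is axial and O2 on C8 is equatorial. The path starts from this chair, which need not be the lower one. From the chair the ring moves to a twist-boat. The ring's puckering amplitude reads 0.56 Å at the top, against 0.53 Å in the chair and 0.78 Å in the twist-boat. Values are gas-phase electronic energy, counted from the starting form. The path crosses a saddle point 5.0 kcal/mol above the start. The path was followed from a single initial conformer. The guess of 7.5 kcal/mol for the barrier ended up 2.5 kcal/mol too high. The potential approximates ωB97M-V with def2-TZVPD. The end lies at -0.9 kcal/mol against the start, which counts as level. The inverted chair lies beyond this step and was not computed.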